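The task is to follow the step `C[C:2]1=[C:4](c2cccc(C(F)(F)F)c2)[CH2:6][O:3][S@:8](=O)[CH2:1]1>>C[C:2]([C:4](c1cccc(C(F)(F)F)c1)=[CH2:6])=[CH2:1].O=[S:8]=[O:3]` along its path and to say where the transition state lies, how high the barrier is and how the two breaking bonds relate to each other.

The reactant `C[C:2]1=[C:4](c2cccc(C(F)(F)F)c2)[CH2:6][O:3][S@:8](=O)[CH2:1]1` is a six-membered ring. The ring runs C1, C2, C4, C6, O3, S8 and back to C1. C2 carries a methyl group, and C4 carries a phenyl ring with a trifluoromethyl group in the meta position; the ring's carbon-carbon double bond joins these two atoms. C1 and C6 are methylene groups, C1 attached to S8 and C6 attached to O3. S8 holds a second oxygen outside the ring, so the sulfur leaves with both oxygen atoms. The step drawn here, read from left to right, is a retro-hetero-Diels-Alder loss of sulfur dioxide from a sultine to a diene.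

Two bonds break, C1-S8 and C6-O3. C2-C4 drops to a single bond, while C1-C2 and C4-C6 each rise to a double bond. The four carbons C1, C2, C4 and C6 form the chain of the diene `C=C(C)C(=C)c1cccc(C(F)(F)F)c1`. O3-S8 rises to a double bond in `O=S=O`.

The level is B3LYP-D3(BJ)/def2-SVP in the gas phase and the energies are given in electronic energy, unless something else is named; a barrier is counted from the minimum at the reactant end of the path. The path computed for this step runs through the exo saddle point, though the endo one is lower in energy. Bond orders are Wiberg bond orders in the IAO basis and charges are IAO charges.

The atoms to look at along the path are C1 and S8, then C6 and O3. For these two pairs, at 27% of the stretch of the path in which the bonds change the electronic energy at B3LYP-D3(BJ)/def2-SVP in the gas phase is 16.3 kcal/mol above the minimum at the reactant end of the path, with C1-S8 at 2.22 Å (bond order 0.55), C6-O3 at 1.76 Å (0.64).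

Where does the transition state lie? The transition state lies at 40% of the stretch of the path in which the bonds change.

How high is the barrier? The calculation finds a barrier of 19.3 kcal/mol in electronic energy above the minimum at the reactant end of the path at B3LYP-D3(BJ)/def2-SVP in the gas phase. Beside it stands a barrier of 24.7 kcal/mol in electronic energy above the minimum at the reactant end of the path at ωB97M-V/def2-TZVP//B3LYP-D3(BJ)/def2-SVP in the gas phase.

How far have the bond changes come at the transition state? Judged by how far the bond changes have come at the transition state, 54% on average (under 40% early, over 60% late), the transition state is central; the per cent of the stretch says where it lies on the way, which is another measure.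

Do C6-O3 and C1-S8 change together or one after the other? Along the path C6-O3 and C1-S8 change together. Bond by bond, C6-O3 reaches half of its change at 37% of the stretch of the path in which the bonds change, and C1-S8 reaches half of its change at 38% of that stretch. In the calculation, along the path the bonds change in one stage.

The atoms to look at next are again C1 and S8, then C6 and O3. For these two pairs, at 76% of the stretch of the path in which the bonds change the electronic energy at B3LYP-D3(BJ)/def2-SVP in the gas phase is 12.8 kcal/mol above the minimum at the reactant end of the path, with C1-S8 at 2.61 Å (bond order 0.15), C6-O3 at 2.45 Å (0.08). The point at 76% of that stretch is not the path's end: its energy stands 6.1 kcal/mol above the minimum at the product end of the path. The step comes with a reaction energy of 6.7 kcal/mol in electronic energy between the minima at the two ends of the path at B3LYP-D3(BJ)/def2-SVP in the gas phase.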